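We write the step on the board: `COC(=O)[N-:5]/[N+:9](C)=[N:4]/C.CO[C:3]#[C:8]C>>COC(=O)[N:5]1[N:9](C)[N:4](C)[C:3](OC)=[C:8]1C`. Start with what sits on the reacting atoms. N5 carries the methoxycarbonyl group and a formal negative charge, and it is bonded to N9, which carries a methyl group and a formal positive charge. N4, joined to N9 by a double bond, carries a methyl group too. In the other molecule, C3 bears the methoxy group and C8 a methyl group, with a triple bond between them.

As drawn, from left to right, this step is a 1,3-dipolar cycloaddition of an azimine to an alkyne.

Two bonds form, N4-C3 and N5-C8, and the product as drawn has a ring of five atoms. C3-C8 drops to a double bond. N4-N9 drops to a single bond. At the saddle point, the reacting atoms form a ring of five atoms.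

We take that saddle point and the minima on both sides as optimised at B3LYP-D3(BJ)/def2-SVP, and every other level here is a single point on those geometries. What does each of those levels do to the barrier? How high is the barrier at each one? And what energy separates the two ends of the step?

Barriers are counted from the separated molecules; unless something else is named they are given in electronic energy, in the gas phase, at B3LYP-D3(BJ)/def2-SVP.

We begin with the shifts, one functional at a time. Going from B3LYP-D3(BJ)/def2-SVP to ωB97M-V/def2-TZVP//B3LYP-D3(BJ)/def2-SVP, in electronic energy in the gas phase, raises the barrier, counted from the separated molecules, by 6.4 kcal/mol.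

The next two levels share a functional and differ in basis set. For the one, going from B3LYP-D3(BJ)/def2-SVP to ωB97X-D/6-311+G(d,p)//B3LYP-D3(BJ)/def2-SVP, in electronic energy in the gas phase, raises the barrier, counted from the separated molecules, by 7.0 kcal/mol. For the other, going from B3LYP-D3(BJ)/def2-SVP to ωB97X-D/def2-TZVP//B3LYP-D3(BJ)/def2-SVP, in electronic energy in the gas phase, raises the barrier, counted from the separated molecules, by 9.5 kcal/mol.

Now we write the barriers themselves on the board. With the saddle point and the minima on both sides kept as optimised at B3LYP-D3(BJ)/def2-SVP, the barrier in electronic energy above the separated molecules in the gas phase comes to 6.4 kcal/mol at B3LYP-D3(BJ)/def2-SVP, 12.7 kcal/mol at ωB97M-V/def2-TZVP, 13.3 kcal/mol at ωB97X-D/6-311+G(d,p) and 15.9 kcal/mol at ωB97X-D/def2-TZVP.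

That leaves the two ends of the step. At the level of the geometries, the calculation finds a reaction energy in electronic energy between the separate, relaxed molecules of the two sides at B3LYP-D3(BJ)/def2-SVP in the gas phase that comes to -71.0 kcal/mol. The single points begin with a reaction energy in electronic energy between the separate, relaxed molecules of the two sides at ωB97M-V/def2-TZVP//B3LYP-D3(BJ)/def2-SVP in the gas phase that comes to -70.7 kcal/mol. Next stands a reaction energy in electronic energy between the separate, relaxed molecules of the two sides at ωB97X-D/6-311+G(d,p)//B3LYP-D3(BJ)/def2-SVP in the gas phase that comes to -70.2 kcal/mol. The last entry on the board is a reaction energy in electronic energy between the separate, relaxed molecules of the two sides at ωB97X-D/def2-TZVP//B3LYP-D3(BJ)/def2-SVP in the gas phase that comes to -68.0 kcal/mol.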